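`O=[C:6]1[CH2:9][CH:8]=[C:4](Cl)[C@H:5](c2ccccc2)[O:3]1`

How far along its path does the saddle point of the step below lie, and where does that stand among the steps of its class? As drawn, C4 bears a chlorine atom, and C5 bears a phenyl group, a hydrogen and the ring oxygen O3. C5 is the one stereocentre of the reactant. C8, next to C4, carries one hydrogen, C9 is a methylene carbon, and C6 is a carbonyl carbon with its oxygen outside the ring. The whole step reads `O=[C:6]1[CH2:9][CH:8]=[C:4](Cl)[C@H:5](c2ccccc2)[O:3]1>>O=[C:6]=[O:3].Cl/[C:4]([CH:8]=[CH2:9])=[CH:5]\c1ccccc1`. As drawn, from left to right, this step is a retro-hetero-Diels-Alder loss of carbon dioxide from a 3,6-dihydro-2-pyranone to a diene.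

The reactant `O=[C:6]1[CH2:9][CH:8]=[C:4](Cl)[C@H:5](c2ccccc2)[O:3]1` is a six-membered ring, and going round it the atoms are O3, C6, C9, C8, C4 and C5. Its one carbon-carbon double bond joins C8 and C4. Two bonds of that ring break: C9-C6, between the methylene carbon and the carbonyl carbon, and C5-O3, between the carbon with the phenyl group and the ring oxygen. No new bond joins atoms that were apart. The other four changes are changes of order between atoms that stay linked.

C6, O3 and the carbonyl oxygen make up `O=[C:6]=[O:3]`, and O3-C6 rises to a double bond. The four carbons C9, C8, C4 and C5 stay joined as one chain, and that chain is the diene `[CH2:9]=[CH:8]/[C:4](Cl)=[CH:5]/c1ccccc1`. Along it, C9-C8 rises to a double bond, C8-C4 drops to a single bond, and C4-C5 rises to a double bond.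

The groups stay where they stood. C4 keeps the chlorine atom and is now an inner carbon of the diene. C5 keeps the phenyl group and its hydrogen and is now a terminal carbon of the diene, doubly bonded and no longer a stereocentre. The drawing of the product fixes the configuration at the C4-C5 double bond. At the other end, C9 carries hydrogens alone, and C8 keeps its one hydrogen. The phenyl group thus stands directly on one end of C5-O3, and the chlorine atom stands on the carbon next to that end. How far have C9-C6 and C5-O3 come at the saddle point?

At B3LYP-D3(BJ)/def2-SVP in the gas phase: electronic energies, counted from the minimum at the reactant end of the path; a bond's progress is the share made of its change in Wiberg bond order between the path's two ends. 34.4 kcal/mol is the barrier, -4.0 kcal/mol the reaction energy. The saddle point in numbers: C9-C6 1.72 Å (bond order 0.67) and C5-O3 2.22 Å (bond order 0.25). The 409 steps of its class, computed alike, have a median of 53% for how far the two breaking bonds have come at the saddle point, and eight of ten lie between 50% and 56%; here it is 52% on the mean: this step lies inside that span. Cut in two at their median reaction energy, -0.4 kcal/mol, these steps stand so: the half with the lower reaction energies has its saddle points at a median of 53%, the other half at 54%: within a point of each other: in this class the two halves do not part; this step is of the half with the lower reaction energies. Beside two other classes computed alike, from the most downhill on, each with its median reaction energy and the median of how far the bonds have come at its saddle points: 258 steps of the kind a 1,3-dipolar cycloaddition of an azomethine ylide to an alkene: -43.0 kcal/mol, 27%; 90 steps of the kind a Wolff rearrangement: -23.2 kcal/mol, 40%; this step's own class, 409 steps: -0.4 kcal/mol, 53%. In 0 of every 100 steps of this step's class the bond that stands in C9-C6's place is further along at the saddle point than the one in C5-O3's, in 100 the other way round; in 0 the two are level or no call can be made; in this step C5-O3 is the further along. In this step's class the bonds have come within 3 points of the class's median in eight of ten or more of the steps: so much to allow for on a next step of the class. On the same geometries the more reliable ωB97M-V/def2-TZVP gives this step a barrier of 42.1 kcal/mol. At ωB97M-V/def2-TZVP the median reaction energy for the 1,3-dipolar cycloaddition of an azomethine ylide to an alkene would be about -52 kcal/mol in place of -43.0 kcal/mol. At ωB97M-V/def2-TZVP the median reaction energy for the Wolff rearrangement would be about -33 kcal/mol in place of -23.2 kcal/mol.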